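What happens at the atoms of this step, and what margin do I keep on the barrier of a further step of its kind?

Start with the groups as drawn in `C[O:9][C@@H:7](C)[C@:1](C)(N)[CH2:3]N>>C[O:9][C@:1](C)(N)[C@@H:7](C)[CH2:3]N`: C7 carries a methoxy group through O9, along with a methyl group and a hydrogen, and next to it C1 carries a methyl group, an amino group and an aminomethyl group whose methylene carbon is C3. A carbon-carbon bond forms, a carbon-oxygen bond forms, a carbon-carbon bond breaks and a carbon-oxygen bond breaks: this step and the other members of its class, steps that start from one molecule, taken from two public data sets and computed anew, share this pattern of bonds. For the class it counts which bonds change and which of them share an atom, nothing else in the molecule; no member has more than 10 non-hydrogen atoms.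

The reactant is an open-chain molecule with two primary amino groups and one methyl ether, and it holds no ring. C1 and C7 are neighbours, and each is a stereocentre as drawn; C1 holds no hydrogen, C7 holds one. O9 bears a methyl group beside C7.

In this single step C7-O9 breaks and C1-C3 breaks, leaving C7 without its oxygen and C1 without its methylene carbon. In the same step C7-C3 forms and C1-O9 forms. At the saddle point the reacting atoms C1, C3, C7 and O9 form a ring of four atoms.

New in the product `C[O:9][C@:1](C)(N)[C@@H:7](C)[CH2:3]N` are these two bonds: C1 now bears the methoxy group next to its methyl and amino groups, and C7 now bears the aminomethyl group next to its methyl group and hydrogen. Oxygen and nitrogen share one carbon in it, C1.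

Measured from the minimum at the reactant end of the path, the two barriers share one level, B3LYP-D3(BJ)/def2-SVP, which also gave geometries and harmonic frequencies; the gas counts as ideal, 1 atm, 298.15 K; in this class one molecule passes through the saddle point. To the electronic barrier are added the changes in zero-point energy and thermal enthalpy and the entropy term, which is minus the temperature times the change in entropy. This step's barrier goes from 72.4 kcal/mol in electronic energy to 66.3 kcal/mol in free energy: by -6.1 kcal/mol. The entropy term alone comes to -1.8 kcal/mol: a single molecule keeps its translation and nearly all its rotation on the way to the saddle point. 92 steps counted for the class: a median correction of -4.9 kcal/mol, four in five between -6.5 kcal/mol and -2.4 kcal/mol; this step's correction lies inside that range. With only the electronic barrier of a further step in hand: take off 4.9 kcal/mol, keep 2.5 kcal/mol as margin; at least four of five counted steps lay inside. Here: 72.4 kcal/mol less 4.9 kcal/mol leaves 67.5 kcal/mol, against 66.3 kcal/mol computed: 1.2 kcal/mol apart, inside the margin. This step's electronic barrier is better taken from ωB97M-V/def2-TZVP, which on the same geometries gives 81.2 kcal/mol.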